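Study notes, for later me. On the ring molecule `COC(=O)[c:9]1[n:2][n:10][cH:5][n:4][n:11]1`, C9 bears a methyl ester group and C5 bears a lone hydrogen. On the other reactant `CCO[C:3]#[CH:1]`, C3 bears an ethoxy group and C1, the terminal carbon, bears a lone hydrogen. The product as drawn is `CCO[C:3]1=[CH:1][C@@H:5]2[N:10]=[N:2][C@@:9]1(C(=O)OC)[N:11]=[N:4]2`.

The step drawn here, read from left to right, is a Diels-Alder reaction of an azine with an alkyne.

The azine is a six-membered ring of four nitrogens and two carbons. Going round it, the atoms are C9, N2, N10, C5, N4, N11: the two carbons stand opposite each other, with a pair of nitrogens on each side between them. The alkyne is a small molecule: C3 is triple-bonded to C1, and the ethyl group reaches C3 through oxygen. Two bonds form, C9-C3 and C5-C1. This pairing joins the ester-bearing carbon to the ethoxy-bearing carbon, and the two hydrogen-bearing carbons to each other. No pair of bonded atoms comes apart, and nothing is expelled: every atom of both reactants stands in the one product. C3-C1 drops to a double bond. C9-N2, C9-N11, C5-N10 and C5-N4 each drop to a single bond, and N2-N10 and N11-N4 each rise to a double bond. The product is a bicycle with C9 and C5 as bridgeheads, linked by three two-atom bridges: C3-C1, N2-N10 and N11-N4. Bridgehead C9 has four neighbours: the ester carbon, C3, N2 and N11. Bridgehead C5 has hydrogen, C1, N10 and N4.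

By reaction energy is meant the difference between the separate, relaxed molecules of the two sides; the two levels differ in how the energy is computed, not in the structures: the geometries are those of B3LYP-D3(BJ)/def2-SVP; the energies are electronic, in the gas phase. This step's reaction energy reads -49.5 kcal/mol at B3LYP-D3(BJ)/def2-SVP and -44.5 kcal/mol at B3LYP-D3(BJ)/def2-TZVP; that is a shift of +5.0 kcal/mol. Over 182 counted steps of this class, shifts run from +4.1 kcal/mol to +6.1 kcal/mol in eight cases of ten, with a median of +5.2 kcal/mol; this step is among those counted and lies inside that span. As to a further step of the class, add 5.2 kcal/mol to its reaction energy at B3LYP-D3(BJ)/def2-SVP to estimate the one at B3LYP-D3(BJ)/def2-TZVP; 1.1 kcal/mol is the margin, as far as that span reaches from the median; what the margin covers is the shift's spread among the counted steps, not the error of either level. Worked on this step, -49.5 kcal/mol plus 5.2 kcal/mol makes -44.3 kcal/mol, against -44.5 kcal/mol at B3LYP-D3(BJ)/def2-TZVP; the two values lie 0.2 kcal/mol apart, inside the margin; without the median shift the two values lie 5.0 kcal/mol apart.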